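A: The problem as set. Take the step `C[C:5](=[C:4](C)C)/[C:2](O)=[N:8]/N>>C[C:5]1=[C:2](O)[N:8](N)[C:4]1(C)C`, in which an open chain closes to a ring. How high is the barrier, and where does the transition state stand between the reactant and the product? On the convention: what follows is electronic energy at B3LYP-D3/TZVP in the gas phase wherever nothing else is named, with each barrier counted from the reactant as the data set optimised it on its own. The saddle point and the energies, at B3LYP-D3/TZVP, come from the RGD1 data set, which assigned the saddle point to this reaction with a trained classifier and reports no path followed from it at a DFT level; ours, on the data set's geometries, are the bond orders and charges, at B3LYP-D3(BJ)/def2-SVP.

B: Begin with the structures. Which bonds change?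

A: In the reactant the chain runs C4, C5, C2, N8, with double bonds drawn between C5 and C4 and between C2 and N8. In the product C4 and N8 are bonded, so a ring of four atoms closes. C4-N8 forms. C5-C4 drops to a single bond. C2-C5 rises to a double bond. C2-N8 drops to a single bond.

B: And the groups around the ring?

A: C4 bears two methyl groups and C5 bears one. C2 bears the hydroxyl group and N8 bears the amino group. The reacting atoms at the transition state are the four ring atoms themselves.

B: What would one say about the height from the drawings alone?

A: The forecaster reasoned that this is a four-electron ring closure of a conjugated chain with nitrogen at one terminus. It expected the small ring with its inner double bond to be costly to build, and it expected the two methyl groups on C4 to add to that cost. The forecaster thought that all-carbon closures of this kind would demand large barriers. It reasoned that a nitrogen terminus should ease the closure somewhat, and that the hydroxyl and amino groups should help a little further.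

B: And the distance between the termini?

A: The forecaster expected an intermediate separation, and it reasoned that the gap should be tighter than in an all-carbon closure because nitrogen is the smaller atom.

B: Now the calculation. The height?

A: The calculation gives a barrier in electronic energy at B3LYP-D3/TZVP in the gas phase (above the reactant as the data set optimised it on its own) that comes to 41.7 kcal/mol. On the barrier: the blind forecast of 42.0 kcal/mol for the barrier in electronic energy at B3LYP-D3/TZVP in the gas phase (above the reactant as the data set optimised it on its own) was 0.3 kcal/mol too high, which counts as a hit.

B: What does the ring cost overall?

A: The calculation gives a 24.2 kcal/mol reaction energy in electronic energy at B3LYP-D3/TZVP in the gas phase (between the molecules of the two sides, each as the data set optimised it on its own). For the way back it gives a 17.5 kcal/mol reverse barrier in electronic energy at B3LYP-D3/TZVP in the gas phase (above the product as the data set optimised it on its own).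

B: The new bond at the saddle point?

A: The geometry has C4-N8 measuring 2.08 Å at the transition state. On that distance: the forecast of 2.05 Å for C4-N8 was 0.03 Å too short, which counts as a hit.

B: How far has the bonding changed there?

A: A word on definitions: bond orders are Wiberg bond orders in the IAO basis and charges are IAO charges, at B3LYP-D3(BJ)/def2-SVP on the data set's geometries. The calculation gives a bond order of 0.46 for C4-N8 at the transition state, and C4-N8 stands at 48% of its change in bond order. Around the rest of the ring it gives a bond order of 1.22 for C5-C4, a bond order of 1.44 for C2-C5 and a bond order of 1.30 for C2-N8.

B: Is the closing pair polarised?

A: The calculation gives a charge of 0.13 e on C4 and a charge of -0.22 e on N8.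

B: Then the position?

A: On the position: the saddle point is central.

The answer: a barrier of 41.7 kcal/mol in electronic energy at B3LYP-D3/TZVP in the gas phase (above the reactant as the data set optimised it on its own); a central transition state.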